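The case is drawn as `C[CH:7]=[N+:3]=[N-:1].CO/[CH:4]=[CH:2]/C>>CO[C@@H:4]1[C@H:7](C)[N:3]=[N:1][C@H:2]1C`. On the left, C7 carries a methyl group and stands at one end of the chain C7, N3, N1. In the alkene, C4 carries a methoxy group and C2 carries a methyl group. On the right, the new bonds C7-C4 and N1-C2 close a five-membered ring of C4, C7, N3, N1 and C2.

The step drawn here, read from left to right, is a 1,3-dipolar cycloaddition of a diazo compound to an alkene.

From the structures one would expect the diazo compound to attack through a high-lying occupied orbital on its carbon end. The forecaster reasoned that the methoxy group would raise the occupied orbitals of the double bond. It judged that this would make the alkene a poor partner for a nucleophilic dipole. The methyl group on C7 should add some nucleophilicity. The forecaster reasoned that the reaction would trade two pi bonds for two new single bonds. It assumed a diazo unit high in energy, and it expected neighbouring substituents to trim the gain.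

A barrier needs a convention before it means anything. In what follows, the level is ωB97M-V/def2-TZVP//B3LYP-D3(BJ)/def2-SVP in the gas phase, the energies are given in electronic energy and a barrier is counted from the separated molecules, unless something else is named.

For the saddle point that joins these structures, the calculation gives a barrier of 18.9 kcal/mol at ωB97M-V/def2-TZVP//B3LYP-D3(BJ)/def2-SVP in the gas phase, in electronic energy, above the separated molecules. The blind forecast of 16.0 kcal/mol for the barrier in electronic energy above the separated molecules at ωB97M-V/def2-TZVP//B3LYP-D3(BJ)/def2-SVP in the gas phase was 2.9 kcal/mol too low.

The separated molecules are one possible starting point, and the complex of the two partners is another. That second zero yields a barrier of 22.6 kcal/mol at ωB97M-V/def2-TZVP//B3LYP-D3(BJ)/def2-SVP in the gas phase, in electronic energy, above the complex of the two partners.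

The gap between the two zeros can also be read on the method that supplied the geometries. Counted from the complex of the two partners the barrier in electronic energy at B3LYP-D3(BJ)/def2-SVP in the gas phase is 5.4 kcal/mol higher than counted from the separated molecules. One caution: in a basis of this size each partner borrows the other's basis functions once the two are close, which lowers the complex and the transition state by a few kcal/mol against the separated molecules (basis-set superposition).

The next variable is the method, with the structures held fixed. Level after level on the same structures (the saddle point and the minima on both sides, from B3LYP-D3(BJ)/def2-SVP), the barrier in electronic energy above the separated molecules in the gas phase reads 15.2 kcal/mol at B3LYP-D3(BJ)/def2-SVP, 21.8 kcal/mol at B3LYP/6-31G(d), 16.3 kcal/mol at M06-2X/6-31G(d), 20.4 kcal/mol at M06-2X/def2-TZVP and 18.9 kcal/mol at ωB97M-V/def2-TZVP. Taken one at a time, going from B3LYP-D3(BJ)/def2-SVP to B3LYP/6-31G(d)//B3LYP-D3(BJ)/def2-SVP, in electronic energy in the gas phase, raises the barrier, counted from the separated molecules, by 6.6 kcal/mol. Likewise, going from B3LYP-D3(BJ)/def2-SVP to M06-2X/6-31G(d)//B3LYP-D3(BJ)/def2-SVP, in electronic energy in the gas phase, raises the barrier, counted from the separated molecules, by 1.1 kcal/mol. In a third comparison, going from B3LYP-D3(BJ)/def2-SVP to M06-2X/def2-TZVP//B3LYP-D3(BJ)/def2-SVP, in electronic energy in the gas phase, raises the barrier, counted from the separated molecules, by 5.2 kcal/mol.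

The path ends at the ring drawn above. The step has a -32.9 kcal/mol reaction energy at ωB97M-V/def2-TZVP//B3LYP-D3(BJ)/def2-SVP in the gas phase, in electronic energy, between the minima at the two ends of the path. It also shows a -24.2 kcal/mol reaction energy at B3LYP-D3(BJ)/def2-SVP in the gas phase, in electronic energy, between the minima at the two ends of the path. The calculation further gives a -38.7 kcal/mol reaction energy at ωB97M-V/def2-TZVP//B3LYP-D3(BJ)/def2-SVP in the gas phase, in electronic energy, between the separate, relaxed molecules of the two sides. The blind forecast of -35.0 kcal/mol for the reaction energy in electronic energy between the separate, relaxed molecules of the two sides at ωB97M-V/def2-TZVP//B3LYP-D3(BJ)/def2-SVP in the gas phase was 3.7 kcal/mol too high.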